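One bond has to be made and one broken in `C[C:4]([CH3:3])=[CH:1][C-:8](C)[N+:7]#[C:6]C(F)(F)F>>C[C:4](=[CH2:3])/[CH:1]=[C:8](C)\[N:7]=[CH:6]\C(F)(F)F`: H3-C6 forms and H3-C3 breaks. The step drawn here, read from left to right, is a [1,6] shift of hydrogen from a methyl group, cis to the dipole on the far carbon of the vinyl group, to the nitrile carbon of a C-vinyl nitrile ylide, giving a 2-azatriene. The reactant is a nitrile ylide with formal charges as drawn: N7 carries the plus charge and C8 the minus charge. N7 is triply bonded to C6, whose other substituent is a trifluoromethyl group. C8 bears a methyl group and is bonded to C1, a vinyl carbon with one hydrogen. C1 is double-bonded to C4, which carries two methyl groups; one of them is C3, the carbon that holds H3. H3 passes from C3 to C6, and the atoms between them form the chain C4, C1, C8, N7. C3 becomes a methylene end. C3-C4 rises to a double bond, C1-C8 rises to a double bond, and C4-C1 drops to a single bond. The link between N7 and C6, triple in the ylide, is drawn double in the product, where C6 bears the former H3 and the trifluoromethyl group. The product carries no formal charge. No structure was relaxed in a solvent model: each such model acts on the gas-phase geometries as they are; barriers are heights above the reactant at its lowest located minimum; barriers are told in electronic energy, at B3LYP-D3(BJ)/def2-SVP. This step has a barrier of 14.1 kcal/mol in a conductor-like polarizable continuum model of acetonitrile and one of 15.0 kcal/mol in the SMD (solvation model based on density) continuum model of acetonitrile: the change of model shifts the barrier by +0.9 kcal/mol. With 166 steps of this class counted, the barrier shifts by a median of +0.6 kcal/mol, in eight of ten steps by +0.5 kcal/mol to +0.8 kcal/mol; this step belongs to those counted and lies above that span. If a further step of this class is in question, its barrier in the conductor-like model of acetonitrile plus 0.6 kcal/mol stands for the one in the SMD model of acetonitrile; the margin that goes with the estimate is 0.2 kcal/mol (so far does the span reach from its median); the margin is on the shift alone, not on how true either model is. For the step at hand, 14.1 kcal/mol plus 0.6 kcal/mol gives 14.7 kcal/mol; computed in the SMD model of acetonitrile, the barrier is 15.0 kcal/mol, so that 0.3 kcal/mol lies between the two, outside the margin; had nothing been added, 0.9 kcal/mol would lie between the two.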